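Student: If I quote a barrier for the step `C[C:7](=[O:2])[C:1](C)(C[OH:4])[CH3:5]>>C[C:7]([OH:2])([CH3:5])[C:1]1(C)C[O:4]1`, how much does the number depend on the level that I name with it?

Tutor: Let us begin with the molecule as drawn, `C[C:7](=[O:2])[C:1](C)(C[OH:4])[CH3:5]`. C7 is a carbonyl carbon; it carries O2, one methyl group, and the quaternary carbon C1. C1 in turn holds the methyl carbon C5, a second methyl group, and a methylene group that ends in the hydroxyl oxygen O4 with its hydrogen H4. The ketone and the alcohol are thus parts of one chain, with C1 between them.

Now read the product, `C[C:7]([OH:2])([CH3:5])[C:1]1(C)C[O:4]1`. The methyl carbon C5 has moved to the neighbouring carbon: C1-C5 breaks and C7-C5 forms. The site that C5 leaves on C1 is taken by the hydroxyl oxygen, so C1-O4 forms, and C1, the methylene carbon and O4 make a ring of three atoms. The hydrogen changes its oxygen as well: O4-H4 breaks and O2-H4 forms. C7-O2 drops to a single bond, and C7 ends as a carbon with a hydroxyl group and two methyl groups. At the saddle point the reacting atoms form a ring of six atoms.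

That leaves your question in parts. What does each of the other levels do to the barrier when the structures are kept? What does the dispersion term do? And how high is the barrier itself in each case? Before any energy, the convention: the level is B3LYP-D3(BJ)/def2-SVP in the gas phase and the energies are given in electronic energy, unless something else is named; a barrier is counted from the minimum at the reactant end of the path. The saddle point and the minima on both sides of it were optimised there, and each further level is a single point on those structures.

The dispersion term comes first: at B3LYP-D3(BJ)/def2-SVP, in electronic energy, the D3(BJ) dispersion term moves the barrier, counted from the minimum at the reactant end of the path, by 0.0 kcal/mol, which counts as about the same. Next comes a change of level: in electronic energy in the gas phase, the change from B3LYP-D3(BJ)/def2-SVP to M06-2X/def2-TZVP//B3LYP-D3(BJ)/def2-SVP raises the barrier, counted from the minimum at the reactant end of the path, by 2.8 kcal/mol. For the remaining level, in electronic energy in the gas phase, the change from B3LYP-D3(BJ)/def2-SVP to ωB97M-V/def2-TZVP//B3LYP-D3(BJ)/def2-SVP raises the barrier, counted from the minimum at the reactant end of the path, by 1.6 kcal/mol.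

With the shifts told, here are the barriers themselves, which you can quote only with their level beside them: keeping the structures of the saddle point and of the minima on both sides as B3LYP-D3(BJ)/def2-SVP gave them, the barrier in electronic energy above the minimum at the reactant end of the path in the gas phase is 72.2 kcal/mol at B3LYP-D3(BJ)/def2-SVP, 72.2 kcal/mol at B3LYP/def2-SVP, 75.0 kcal/mol at M06-2X/def2-TZVP and 73.8 kcal/mol at ωB97M-V/def2-TZVP.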